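`O=C(O)c1c[c:8]([CH3:7])[n:9](-[c:6]2[c:1]([F:2])c(C3CC3)cc[cH:3]2)[c:5]1[CH3:10]`

The part that moves is the N9-C6 bond, which joins the nitrogen of a five-membered pyrrole ring to a carbon of a six-membered benzene ring in this carboxylic acid: `O=C(O)c1c[c:8]([CH3:7])[n:9](-[c:6]2[c:1]([F:2])c(C3CC3)cc[cH:3]2)[c:5]1[CH3:10]`. The acid group sits on the pyrrole carbon beside C5, and a cyclopropyl group sits on the benzene ring. The step is the passage of two joined aromatic rings through one plane. Around N9-C6, C8 bears a methyl group, C5 bears a methyl group, C3 bears a hydrogen and C1 bears a fluorine. Going through the plane brings C5 past C3 and C8 past C1. One ring bears like groups on both sides of the axis, so the other way through the plane brings the same kinds of group together.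

Working blind, the forecaster saw methyl groups on both pyrrole carbons beside N9 and reasoned that the flat form forces a pair of in-plane contacts at once, the C8 methyl against the fluorine on C1 and the C5 methyl against H3. It judged the fluorine contact the worse one, though fluorine is small and the hindrance mild. The five-membered ring splays its substituents outward and opens the bay regions, so it expected a barrier lower than in an equally substituted biaryl. In the flat form it pictured bent ring bonds, wider exocyclic angles at N9 and C6, methyls rotating until hydrogens straddle their neighbours, the aryl ring shifting away from the fluorine side, and some puckering out of plane. The acid might buttress the C5 methyl toward H3, and the remote cyclopropyl group might buttress the fluorine, but both effects looked minor. Conjugation between the rings returns little in the flat form, so it let sterics dominate and put the minimum near perpendicular, slightly off because the sides are unequal. On that reasoning it committed to a barrier of middling height.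

Now the calculation. All of this is for the gas phase, in electronic energy, with barriers taken from the minimum where the turn starts. The neural network potential OrbMol v2 was trained to reproduce ωB97M-V/def2-TZVPD; only one starting conformer was followed. How much energy does the turn cost? It takes a climb of 24.8 kcal/mol to the saddle point. 0.1 kcal/mol parts the two ends, which count as level. How far do the rings come into line? The angle between the two ring planes reads 4° at the saddle point, against about 75° at the start and about 75° at the end. The torsion angle C5-N9-C6-C1 is -175° at the saddle point. Which contacts tighten? At the saddle point H10···H3 is down to 1.86 Å. At the saddle point H7···F2 is down to 2.19 Å. Where does the frame give? The angle C8-N9-C6 goes from 125° at the start to 129° at the saddle point and to 125° at the end. N9-C6 reads 1.45 Å at the saddle point, against 1.42 Å at the start and 1.42 Å at the end.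

Now the verdicts. For the barrier the guess was 13.5 kcal/mol, 11.3 kcal/mol too low. The forecast of 82° for the twist at the start was about 7° too wide.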